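`O=[S@@:4](c1ccco1)[O:6][CH2:8][CH:2]=[CH2:5]`

Sulfur S4 carries a furan ring, a doubly bonded oxygen and the singly bonded oxygen O6. O6 bears the allyl chain at its methylene end C8; C8 is joined to C2, and C2 is doubly bonded to the terminal methylene C5: `O=[S@@:4](c1ccco1)[O:6][CH2:8][CH:2]=[CH2:5]>>O=[S@:4](c1ccco1)([CH2:5][CH:2]=[CH2:8])=[O:6]`. The step drawn here, read from left to right, is a [2,3] rearrangement of an allyl sulfinate to an allyl sulfone. The C5-S4 bond forms and the C8-O6 bond breaks in the same step. C5-C2 drops to a single bond, while C2-C8 and O6-S4 each rise to a double bond. At the transition state the reacting atoms S4, O6, C8, C2 and C5 form a ring of five atoms.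

The forecaster reasoned that the shift would be concerted and symmetry-allowed and would run without charge separation. The forecaster expected the furan ring to make the sulfur lone pair slightly less nucleophilic and the barrier slightly greater. The forecaster expected a downhill reaction, with a second sulfur-oxygen double bond in place of a weaker sulfur-oxygen single bond. It reasoned that this gain would outweigh the trade of a carbon-oxygen bond for a carbon-sulfur bond.

For the calculated energies, the level is ωB97M-V/def2-TZVP//B3LYP-D3(BJ)/def2-SVP in the gas phase and the energies are given in electronic energy, unless something else is named; a barrier is counted from the reactant at its lowest located minimum. The saddle point stands at a barrier of 39.0 kcal/mol in electronic energy above the reactant at its lowest located minimum at ωB97M-V/def2-TZVP//B3LYP-D3(BJ)/def2-SVP in the gas phase. On the height of that climb, the blind forecast of 27.0 kcal/mol for the barrier in electronic energy above the reactant at its lowest located minimum at ωB97M-V/def2-TZVP//B3LYP-D3(BJ)/def2-SVP in the gas phase lies 12.0 kcal/mol under the calculated value.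

The same saddle point can be quoted in other kinds of energy. One step on stands a barrier of 37.8 kcal/mol in electronic energy with zero-point energy above the reactant at its lowest located minimum at ωB97M-V/def2-TZVP//B3LYP-D3(BJ)/def2-SVP in the gas phase. Then comes a barrier of 37.6 kcal/mol in enthalpy above the reactant at its lowest located minimum at ωB97M-V/def2-TZVP//B3LYP-D3(BJ)/def2-SVP in the gas phase. The free energy begins at a barrier of 37.9 kcal/mol in free energy (harmonic, 1 atm) above the reactant at its lowest located minimum at ωB97M-V/def2-TZVP//B3LYP-D3(BJ)/def2-SVP in the gas phase. The standard state of a free energy of dissolved species is the reference concentration at which each species is counted. A change of standard state yields a barrier of 37.9 kcal/mol in free energy (harmonic, 1 M) above the reactant at its lowest located minimum at ωB97M-V/def2-TZVP//B3LYP-D3(BJ)/def2-SVP in the gas phase. The treatment of low modes yields a barrier of 38.1 kcal/mol in free energy (low modes after Grimme, 1 atm) above the reactant at its lowest located minimum at ωB97M-V/def2-TZVP//B3LYP-D3(BJ)/def2-SVP in the gas phase, and its counterpart at the other standard state is a barrier of 38.1 kcal/mol in free energy (low modes after Grimme, 1 M) above the reactant at its lowest located minimum at ωB97M-V/def2-TZVP//B3LYP-D3(BJ)/def2-SVP in the gas phase.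

All of these count from the reactant at its lowest located minimum. The path itself starts from a minimum of its own, the one at its reactant end. The count from there yields a barrier of 35.4 kcal/mol in electronic energy above the minimum at the reactant end of the path at ωB97M-V/def2-TZVP//B3LYP-D3(BJ)/def2-SVP in the gas phase.

What remains is where the step leads. The step has a reaction energy in electronic energy between the minima at the two ends of the path at ωB97M-V/def2-TZVP//B3LYP-D3(BJ)/def2-SVP in the gas phase that comes to -11.8 kcal/mol. The same path shows a reaction energy in electronic energy between the minima at the two ends of the path at B3LYP-D3(BJ)/def2-SVP in the gas phase that comes to 2.8 kcal/mol. The calculation also yields a reaction energy in electronic energy between the separate, relaxed molecules of the two sides at ωB97M-V/def2-TZVP//B3LYP-D3(BJ)/def2-SVP in the gas phase that comes to -9.8 kcal/mol. The blind forecast of -22.0 kcal/mol for the reaction energy in electronic energy between the separate, relaxed molecules of the two sides at ωB97M-V/def2-TZVP//B3LYP-D3(BJ)/def2-SVP in the gas phase lies 12.2 kcal/mol under the calculated value.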